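`FC(F)(F)[C:1](=[NH:3])[O:9][CH2:7]/[CH:4]=[CH:6]\Br`

A trifluoromethyl group sits on C1, the carbon that also bears N3 and O9, and a bromine sits on C6; the reaction as drawn is `FC(F)(F)[C:1](=[NH:3])[O:9][CH2:7]/[CH:4]=[CH:6]\Br>>FC(F)(F)[C:1]([NH:3][C@@H:6](Br)[CH:4]=[CH2:7])=[O:9]`. C7 is a methylene joined to O9 and to C4, and C4 carries the double bond to C6. As drawn, from left to right, this step is a [3,3]-sigmatropic rearrangement of an allylic imidate to an amide (the Overman type).

What must change can be read off the two sides. N3-C6 forms and O9-C7 breaks. C1-O9 rises to a double bond and C7-C4 rises to a double bond, while N3-C1 drops to a single bond and C4-C6 drops to a single bond.

The forecaster reasoned that the allylic carbon-oxygen bond would break ahead of the forming carbon-nitrogen bond because O9 should be a good leaving partner and N3 a moderate nucleophile. The forecaster expected O9-C7 to be considerably lengthened before N3-C6 was well formed. The transition state should then be central, and the path should run as a single smooth stage. The forecaster judged that the trifluoromethyl group would lower the barrier and that the bromine would slightly raise it.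

For every number from here on, unless something else is named, barriers are counted from the minimum at the reactant end of the path and given in electronic energy, in the gas phase, at B3LYP-D3(BJ)/def2-SVP. Likewise, by bond order is meant the Wiberg bond order in the IAO basis.

How many stages lie between the imidate and the amide? The blind forecast that the path would run in one stage holds: the path runs in one stage.

Where does the transition state lie? The transition state is reached at 44% of the stretch of the path in which the bonds change. The blind forecast that the transition state would be central holds: early or late is judged here by the bond orders: on average the two forming and breaking bonds have come 45% of their way at the transition state (early under 40%, late over 60%), which makes it central; the place on the way, in per cent of the stretch, is a second measure.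

How far apart do N3 and C6 stand there, and O9 and C7? 44% of the way along the stretch of the path in which the bonds change, the electronic energy at B3LYP-D3(BJ)/def2-SVP in the gas phase lies 35.0 kcal/mol above the minimum at the reactant end of the path; N3-C6 measures 2.20 Å (bond order 0.31), O9-C7 measures 2.00 Å (0.36).

How high is the climb to this point? The calculation gives a 40.3 kcal/mol barrier in electronic energy above the minimum at the reactant end of the path at ωB97M-V/def2-TZVP//B3LYP-D3(BJ)/def2-SVP in the gas phase. Beside it stands a 35.0 kcal/mol barrier in electronic energy above the minimum at the reactant end of the path at B3LYP-D3(BJ)/def2-SVP in the gas phase. The blind forecast of 26.0 kcal/mol for the barrier in electronic energy above the minimum at the reactant end of the path at B3LYP-D3(BJ)/def2-SVP in the gas phase proved 9.0 kcal/mol too low.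

Do N3-C6 and O9-C7 move as one, or does one wait for the other? The blind forecast that O9-C7 would change before N3-C6 along the path holds: along the path N3-C6 lags behind O9-C7.

By what margin along the stretch? O9-C7 reaches half of its change at 37% of the stretch of the path in which the bonds change, and N3-C6 reaches half of its change at 60% of that stretch.

What remains of O9-C7 further on, and what has become of N3-C6? 98% of the way along the stretch of the path in which the bonds change, the electronic energy at B3LYP-D3(BJ)/def2-SVP in the gas phase lies 6.7 kcal/mol above the minimum at the reactant end of the path; N3-C6 measures 1.55 Å (bond order 0.94), O9-C7 measures 2.40 Å (0.03). At 98% of that stretch the path is not yet at its end: the energy there lies 23.3 kcal/mol above the minimum at the product end of the path. The calculation assigns the step a reaction energy of -16.6 kcal/mol in electronic energy between the minima at the two ends of the path at B3LYP-D3(BJ)/def2-SVP in the gas phase. The path computed for this step runs through the chair saddle point.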